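`Cc1ccc(C(=O)NC2CC2)cc1-c1cc2c[n:9][n:6](-[c:3]3[c:2]([F:1])cc(F)c[cH:7]3)[c:5]2n([CH2:8]C)c1=O`

On one side of the bond N6-C3 we have a benzene ring carrying two fluorines, and on the other a five-membered ring with two adjacent nitrogens, fused to a six-membered ring that bears a carbonyl. We put the whole molecule on the board: `Cc1ccc(C(=O)NC2CC2)cc1-c1cc2c[n:9][n:6](-[c:3]3[c:2]([F:1])cc(F)c[cH:7]3)[c:5]2n([CH2:8]C)c1=O`

Of the four atoms beside the axis, C2 bears a fluorine, C7 bears a hydrogen, C5 belongs to a fused ring and N9 is bare. We trace outward from C5. It is bonded to a nitrogen of the six-membered ring, and that nitrogen carries an ethyl group whose methylene holds H8. On the benzene ring, H7 sits on C7. At the far end of the six-membered ring hangs a second benzene ring with a methyl group and a cyclopropyl amide, and we leave it aside for this motion.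

No bond forms or breaks: this is a turn about the bond that joins two aromatic rings, by way of the flat form.

The drawing leaves us several questions. How far from square do the two rings sit at each end of the motion, and how far do they come into line at the top? Which edge of one ring passes which edge of the other? Does the ethyl group on the C5 side reach H7 as the rings go by? How near does N9 come to F1? Does the bond N6-C3 stretch, and does the angle at N6 give way? How high is the top, and do the two end forms differ in energy?

The neural network potential OrbMol v2 yielded structures and energies.

We take the shapes first. At the top of the barrier the twist of one ring against the other comes to 19°; it is about 75° in the starting form and about 80° in the final form. At the top of the barrier the torsion angle C5-N6-C3-C2 comes to 148°. At the top of the barrier C5 faces C7 and N9 faces C2.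

Now we follow each of the two edges as it goes by. Where C5 passes C7, H8···H7 closes to 1.87 Å at the top of the barrier. Where N9 passes C2, N9···F1 closes to 2.51 Å at the top of the barrier.

We turn to the frame that carries the rings. The angle N9-N6-C3 goes from 117° in the starting form to 115° at the top of the barrier and to 117° in the final form. In the starting form N6-C3 is 1.42 Å, at the top of the barrier 1.43 Å, in the final form 1.42 Å.

The potential stands in for ωB97M-V/def2-TZVPD.

We read the energies next.

Energies are gas-phase electronic energy, counted from the starting form.

The rotation crosses a saddle point 20.1 kcal/mol above the start.

One starting conformer underlies the barrier.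

End minus start is 0.4 kcal/mol, too little to call one the lower.

We mark the boundary of this walk on the board.

A second flat form, C5 beside C2, was left out.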